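`Clc1ccc([CH:5]=[N+:9]=[N-:4])cc1.COC(OC)[C:2]#[CH:7]`

Look at five atoms: C5, N9, N4, C7 and C2, the ring of the reacting atoms at the saddle point. Where do they come from? Here is the step as drawn: `Clc1ccc([CH:5]=[N+:9]=[N-:4])cc1.COC(OC)[C:2]#[CH:7]>>COC(OC)[C:2]1=[CH:7][N:4]=[N:9][C@H:5]1c1ccc(Cl)cc1`.

On the left you have two molecules. C5 carries a hydrogen and the benzene ring with the chlorine on it; it is joined to N9, and N9 is joined to the end nitrogen, N4. In the other molecule C2 and C7 share a triple bond. C7 carries a hydrogen, and C2 carries the carbon with the two methoxy groups. What must change? On the right C5 is bonded to C2 and N4 is bonded to C7, so two new bonds form, C5-C2 and N4-C7. C5-N9 drops to a single bond, and C2-C7 drops from a triple to a double bond.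

The step drawn here, read from left to right, is a 1,3-dipolar cycloaddition of a diazo compound to an alkyne.

You have the saddle point and the minima on both sides as optimised at B3LYP-D3(BJ)/def2-SVP. Every other level you meet today is a single point on those same structures. So what do you want to know? How high is the barrier at each level, what is the reaction energy there, and how far does each barrier lie from that of the geometry's own level?

The setting, unless another is named: electronic energy, B3LYP-D3(BJ)/def2-SVP, the gas phase, with a barrier measured from the separated molecules.

How high is the barrier, then, where the geometry was found? The calculation has a 9.9 kcal/mol barrier above the separated molecules, in electronic energy at B3LYP-D3(BJ)/def2-SVP in the gas phase. Now take the single points one by one. The first carries a 20.5 kcal/mol barrier above the separated molecules, in electronic energy at B3LYP/def2-SVP//B3LYP-D3(BJ)/def2-SVP in the gas phase. A second comes out with a 13.8 kcal/mol barrier above the separated molecules, in electronic energy at M06-2X/6-311+G(d,p)//B3LYP-D3(BJ)/def2-SVP in the gas phase. Change only the basis set and you have a 16.5 kcal/mol barrier above the separated molecules, in electronic energy at M06-2X/def2-TZVP//B3LYP-D3(BJ)/def2-SVP in the gas phase. With a new name on the level, you read a 14.1 kcal/mol barrier above the separated molecules, in electronic energy at ωB97X-D/6-311+G(d,p)//B3LYP-D3(BJ)/def2-SVP in the gas phase. Change only the basis set once again and the single point carries a 13.1 kcal/mol barrier above the separated molecules, in electronic energy at ωB97X-D/def2-SVP//B3LYP-D3(BJ)/def2-SVP in the gas phase.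

Now the two ends of the path. What is the reaction energy? You begin with a -54.5 kcal/mol reaction energy between the separate, relaxed molecules of the two sides, in electronic energy at B3LYP-D3(BJ)/def2-SVP in the gas phase. In the same order as before, the single points start with a -45.9 kcal/mol reaction energy between the separate, relaxed molecules of the two sides, in electronic energy at B3LYP/def2-SVP//B3LYP-D3(BJ)/def2-SVP in the gas phase. Next stands a -54.5 kcal/mol reaction energy between the separate, relaxed molecules of the two sides, in electronic energy at M06-2X/6-311+G(d,p)//B3LYP-D3(BJ)/def2-SVP in the gas phase. Then you have a -51.2 kcal/mol reaction energy between the separate, relaxed molecules of the two sides, in electronic energy at M06-2X/def2-TZVP//B3LYP-D3(BJ)/def2-SVP in the gas phase. After that comes a -57.9 kcal/mol reaction energy between the separate, relaxed molecules of the two sides, in electronic energy at ωB97X-D/6-311+G(d,p)//B3LYP-D3(BJ)/def2-SVP in the gas phase. The series closes with a -61.4 kcal/mol reaction energy between the separate, relaxed molecules of the two sides, in electronic energy at ωB97X-D/def2-SVP//B3LYP-D3(BJ)/def2-SVP in the gas phase.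

Back to the barriers, and this time set each one against the geometry's own level. How far apart are they? Keep the same order of levels. First, with B3LYP-D3(BJ)/def2-SVP as the reference, B3LYP/def2-SVP//B3LYP-D3(BJ)/def2-SVP gives a barrier, counted from the separated molecules, that is 10.6 kcal/mol higher, in electronic energy in the gas phase. Next, with B3LYP-D3(BJ)/def2-SVP as the reference, M06-2X/6-311+G(d,p)//B3LYP-D3(BJ)/def2-SVP gives a barrier, counted from the separated molecules, that is 3.9 kcal/mol higher, in electronic energy in the gas phase. Then, with B3LYP-D3(BJ)/def2-SVP as the reference, M06-2X/def2-TZVP//B3LYP-D3(BJ)/def2-SVP gives a barrier, counted from the separated molecules, that is 6.6 kcal/mol higher, in electronic energy in the gas phase. Turning to the next name, with B3LYP-D3(BJ)/def2-SVP as the reference, ωB97X-D/6-311+G(d,p)//B3LYP-D3(BJ)/def2-SVP gives a barrier, counted from the separated molecules, that is 4.2 kcal/mol higher, in electronic energy in the gas phase. Finally, with B3LYP-D3(BJ)/def2-SVP as the reference, ωB97X-D/def2-SVP//B3LYP-D3(BJ)/def2-SVP gives a barrier, counted from the separated molecules, that is 3.2 kcal/mol higher, in electronic energy in the gas phase.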